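In `CO[C@H]1C[C@@H:3]2[N:7]=[N:9][C@@:4]1(C)[N:8]=[N:2]2>>CO[C@H]1C[CH:3]=[N:7][N:9]=[C:4]1C.[N:2]#[N:8]` the bonds to break are C4-N8 and N2-C3, and no pair of atoms gets a new bond between them.

The step drawn here, read from left to right, is a retro-Diels-Alder loss of dinitrogen from the bicyclic adduct of an azine and an alkene.

The left side is one bicyclic molecule with two bridgehead carbons, C3 and C4. Three bridges of two atoms each join them: N7 and N9, doubly bonded to each other; N8 and N2, also doubly bonded to each other; and a pair of carbons, one a methylene group and the other a ring carbon bearing a methoxy group. The methylene group is attached to C3, and the methoxy-bearing carbon to C4. C4 carries a methyl group and no hydrogen, while C3 carries one hydrogen. The right side is two separate molecules. One is dinitrogen, made up of N2 and N8, and here N8-N2 rises to a triple bond. The other is a six-membered ring with two neighbouring nitrogens and four carbons. In that ring C3-N7 rises to a double bond, C4-N9 rises to a double bond, and N7-N9 drops to a single bond.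

All energies are electronic energies in the gas phase; a reaction energy is the difference between the separate, relaxed molecules of the two sides; one set of geometries, optimised at B3LYP-D3(BJ)/def2-SVP, serves both levels. At B3LYP-D3(BJ)/def2-SVP this step's reaction energy is -32.6 kcal/mol; at B3LYP-D3(BJ)/def2-TZVP it is -37.6 kcal/mol; that is a shift of -5.0 kcal/mol. In this class, with 538 steps counted, the median shift is -5.9 kcal/mol and eight of ten fall between -6.4 kcal/mol and -5.3 kcal/mol; this step, one of those counted, lies over that span. On a further step of the class, the class's rule gives that step's reaction energy at B3LYP-D3(BJ)/def2-TZVP as the one at B3LYP-D3(BJ)/def2-SVP less 5.9 kcal/mol, with a margin of 0.6 kcal/mol, that span's farthest reach from its median; what the margin covers is the shift's spread among the counted steps, not the error of either level. Applied to this step, the rule turns -32.6 kcal/mol into -38.5 kcal/mol (less 5.9 kcal/mol), against -37.6 kcal/mol at B3LYP-D3(BJ)/def2-TZVP, a gap of 0.9 kcal/mol, outside the margin.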